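My first look is the forecaster's first look, at the bare drawing: `[NH2+:8](CCC)[C@]([O-:7])(OCC(F)(F)F)c1cccc2c1[nH]cc2/C=C1\SC(=S)N(CC=C)C1=O.[c:9]1(=[O:1])[nH:5]cccc1>>c1c(c2cccc([C@@]([NH:8]CCC)([OH:7])OCC(F)(F)F)c2[nH]1)/C=C1\SC(N(CC=C)C1=O)=S.[OH:1][c:9]1[n:5]cccc1`.

As drawn, the step is a proton relay by way of 2-pyridone which converts a zwitterionic tetrahedral adduct into the neutral one.

I read the drawing and commit to what it shows. O7 bears the negative charge and N8 the positive one, and both sit on the same carbon. O7-H5 and H8-O1 form. N8-H8 and N5-H5 break. The pyridone changes tautomer between the two sides.

Now I follow the forecaster's thinking, one step at a time. The forecaster reasoned that a zwitterion of this kind should lie very high in energy. It expected a large release of energy from neutralising both charges, even after paying for the less favourable tautomer of the pyridone. It reasoned that a step so strongly downhill should have a low barrier. The forecaster argued that the protons should have little distance to cover. It expected the cost to lie mostly in pressing the heavy atoms closer together.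

Next come the two forming contacts. The forecaster reasoned that the bare O7 should pull hardest on H5. It judged the N5-H5 bond to be quite acidic. It pictured H5 roughly shared at the transition state, somewhat nearer O7. The forecaster reasoned that O1 should be a weak base until the pyridone had lost H5. It expected H8 to stay mostly on N8, with a long contact to O1. It expected growing negative charge on the pyridone to shorten that contact somewhat.

Now I turn to the calculation.

Both energies and geometries were produced by OrbMol v2, a neural network potential. Gas-phase electronic energy is meant, measured from the reactant-side minimum, if nothing else is said; at the reactant end the molecules lie together as a single complex.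

I want the energy balance of the step. This step has a reaction energy that comes to -2.8 kcal/mol between the two end minima, the products staying together as one complex. At this level, and between these minima, the step is less downhill than the forecaster expected.

Now the height. The reactants face a barrier of 5.1 kcal/mol. The blind guess of 2.5 kcal/mol for the barrier ended up 2.6 kcal/mol too low. The path was followed from a single initial conformer.

I take the two bonds that must break. In the reactants I find an N8-H8 distance of 1.05 Å at the path's start and N5-H5 at 1.05 Å at the path's start. At the transition state I find N8-H8 at 1.12 Å at the saddle and N5-H5 at 1.33 Å at the saddle point. N5-H5 in the transition structure, 1.33 Å, is longer than N8-H8, 1.12 Å.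

A second measure helps here. Bond orders are of Wiberg's kind, from GFN2-xTB. The saddle point carries N8-H8 with a bond order of 0.66 at the transition state and N5-H5 with a bond order of 0.37. In the pyridone it carries O1-C9 with a bond order of 1.37.

Now O7-H5. The product has O7-H5 at 0.99 Å at the end of the path. The transition state holds O7-H5 with a bond order of 0.49 in the transition structure and O7-H5 at 1.16 Å at the transition state. The guess of 1.25 Å for O7-H5 lay 0.09 Å too long.

That leaves H8-O1. The product has H8-O1 at 1.00 Å in the path's last minimum. The transition state holds H8-O1 with a bond order of 0.23 at the saddle and H8-O1 at 1.43 Å at the saddle. The guess of 1.40 Å for H8-O1 proved 0.03 Å too short. The potential stands in for ωB97M-V in def2-TZVPD. The energy of the saddle point was lowered by three tenths of a kcal/mol, to match DFT on like steps.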